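Groups at the reacting atoms, straight off the drawing, `CCC[CH2:9][S:4][S@:6](C(C)(C)C)=[O:8]>>CCC[CH:9]=[S:4].CC(C)(C)[S:6][OH:8]`: C9 is a methylene carbon with a propyl chain and S4 on it, S4 links C9 to S6, and S6 carries a tert-butyl group and a double bond to O8. As drawn, from left to right, this step is a syn elimination of a thiosulfinate over five centres, giving a thiocarbonyl compound and a sulfenic acid. The left side is one molecule, with a sulfur-sulfur single bond at its centre and S6 drawn as a stereocentre. The right side is two molecules: butanethial, which keeps the propyl chain on C9, and the tert-butyl sulfenic acid, where S6 has just two neighbours and carries no stereo mark. H9 is one of the two hydrogens on C9. The C9-H9 bond breaks and the H9-O8 bond forms, so H9 passes from carbon to oxygen. S4-S6 breaks, and that cut separates the two products. C9-S4 rises to a double bond, and S6-O8 drops to a single bond. At the saddle point the reacting atoms H9, C9, S4, S6 and O8 form a ring of five atoms. Every structure stays as optimised in the gas phase; a solvent model changes the energy alone; every barrier here is an electronic energy at B3LYP-D3(BJ)/def2-SVP; a barrier is counted from the reactant at its lowest located minimum. From a conductor-like polarizable continuum model of acetonitrile to the SMD (solvation model based on density) continuum model of acetonitrile this step's barrier goes from 18.3 kcal/mol to 17.6 kcal/mol, and the shift is -0.7 kcal/mol. Across the 89 steps counted in this class, the barrier shifts by a median of -0.5 kcal/mol, in eight of ten steps by -0.7 kcal/mol to -0.3 kcal/mol; this step is one of the counted; it lies at the lower edge of that span. When a further step of the class is taken up, to get the barrier in the SMD model of acetonitrile, take 0.5 kcal/mol off the one in the conductor-like model of acetonitrile, plus or minus 0.2 kcal/mol (so far does the span reach from its median); the margin takes up the spread of the shift: how near a continuum model comes to a real solvent is another matter. With this step's own numbers the rule reads 18.3 kcal/mol less 0.5 kcal/mol, or 17.8 kcal/mol, and the calculation in the SMD model of acetonitrile has 17.6 kcal/mol, so that 0.2 kcal/mol lies between the two, inside the margin; had nothing been taken off, 0.7 kcal/mol would lie between the two. Oxidised sulfur needs a larger basis than def2-SVP. On the same geometries the more reliable ωB97M-V/def2-TZVP puts this step's gas-phase barrier 10.6 kcal/mol higher than B3LYP-D3(BJ)/def2-SVP does.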